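In the reactant `C[CH:4](C)[C:9]1(O)C[CH:7]=[N:3][O:2]1` the ring carbon C9 bears a hydroxyl group and the isopropyl group, whose central carbon is C4. C9 is also bonded to the ring oxygen O2, which is bonded to N3, and N3 is doubly bonded to C7. A methylene group lies between C7 and C9 and closes the ring of five atoms. C7 itself carries one hydrogen.

What does the step do to this frame? In the product `C[CH:4](C)[C@@H:7]1C[C-:9](O)[O+:2]=[N:3]1` the isopropyl group stands on C7. So C9-C4 breaks and C4-C7 forms, and the ring of five atoms stays closed throughout. The product is drawn with a negative formal charge on C9 and a positive one on O2, and C7 has become a stereocentre.

What do the reacting atoms look like at the saddle point? They form a ring of four atoms there.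

On which structures do the energies rest? The saddle point and the minima on both sides of it were optimised at one level only, and each of the other levels is a single point on those structures. As for the convention, the level is B3LYP-D3(BJ)/def2-SVP in the gas phase and the energies are given in electronic energy, unless something else is named; a barrier is counted from the minimum at the reactant end of the path.

How much does the barrier move when the level is changed, and in which direction? The levels are taken here by name, starting with the one closest in name to the geometry's own.

Going to that level, set against B3LYP-D3(BJ)/def2-SVP, B3LYP/def2-SVP//B3LYP-D3(BJ)/def2-SVP moves the barrier, counted from the minimum at the reactant end of the path, by 0.7 kcal/mol, which counts as about the same, both in electronic energy in the gas phase.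

What happens with the next level? Here, set against B3LYP-D3(BJ)/def2-SVP, M06-2X/def2-TZVP//B3LYP-D3(BJ)/def2-SVP raises the barrier, counted from the minimum at the reactant end of the path, by 6.5 kcal/mol, both in electronic energy in the gas phase.

And with the remaining one? For this level, set against B3LYP-D3(BJ)/def2-SVP, ωB97M-V/def2-TZVP//B3LYP-D3(BJ)/def2-SVP raises the barrier, counted from the minimum at the reactant end of the path, by 6.3 kcal/mol, both in electronic energy in the gas phase.

How high, then, is the barrier itself at each of the four levels? The calculation gives them in the same order: keeping the structures of the saddle point and of the minima on both sides as B3LYP-D3(BJ)/def2-SVP gave them, the barrier in electronic energy above the minimum at the reactant end of the path in the gas phase is 79.3 kcal/mol at B3LYP-D3(BJ)/def2-SVP, 80.1 kcal/mol at B3LYP/def2-SVP, 85.8 kcal/mol at M06-2X/def2-TZVP and 85.7 kcal/mol at ωB97M-V/def2-TZVP.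

Where does the product end of the path lie? At the geometry's own level the calculation gives a reaction energy of 47.5 kcal/mol in electronic energy between the minima at the two ends of the path at B3LYP-D3(BJ)/def2-SVP in the gas phase. Next in the order comes a reaction energy of 46.8 kcal/mol in electronic energy between the minima at the two ends of the path at B3LYP/def2-SVP//B3LYP-D3(BJ)/def2-SVP in the gas phase. The third level yields a reaction energy of 51.3 kcal/mol in electronic energy between the minima at the two ends of the path at M06-2X/def2-TZVP//B3LYP-D3(BJ)/def2-SVP in the gas phase. The fourth level yields a reaction energy of 50.7 kcal/mol in electronic energy between the minima at the two ends of the path at ωB97M-V/def2-TZVP//B3LYP-D3(BJ)/def2-SVP in the gas phase.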